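`COc1ccccc1[C:3]1=[CH:8][CH:4]=[CH:5][C@@H:1]1[SiH3:9]>>COc1ccccc1[C@@:3]1([SiH3:9])[CH:8]=[CH:4][CH:5]=[CH:1]1`

`CO[C:3]1=[CH:8][CH:4]=[CH:5][C@@H:1]1[SiH3:9]>>CO[C@@:3]1([SiH3:9])[CH:8]=[CH:4][CH:5]=[CH:1]1`

As drawn, from left to right, either reaction is a [1,5]-sigmatropic shift of a silyl group around a cyclopentadiene ring.

The 2-methoxyphenyl member and the methoxy member share one core: a five-membered carbon ring with two double bonds and a silyl group on its one saturated carbon. Going round the ring, the atoms run C1, C3, C8, C4, C5 and back to C1. In each starting molecule, C1 carries the silyl group and one hydrogen, and the double bonds are C3-C8 and C4-C5. In both reactions, the Si9-C3 bond forms and the Si9-C1 bond breaks. C3-C8 drops to a single bond, C4-C5 drops to a single bond, C1-C5 rises to a double bond and C8-C4 rises to a double bond. C1 and C3 are ring neighbours, so the silyl group crosses to the adjacent carbon. The one group that changes sits on C3, an atom that gains a bond to silicon. In the 2-methoxyphenyl member, it is a benzene ring joined to C3 through a ring carbon, with a methoxy group on the neighbouring ring carbon. In the methoxy member, it is a methoxy group joined to C3 through its oxygen. Each product is again a cyclopentadiene, now with C3 as its saturated carbon, carrying both the silyl group and the changed group, and C1 is left with its hydrogen.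

Either member's barrier starts from the reactant at its lowest located minimum; no structure is optimised anew for either level: the geometries are those of B3LYP-D3(BJ)/def2-SVP; the barriers are given in electronic energy, in the gas phase; which barrier is the lower is said only for gaps over 1.0 kcal/mol. The 2-methoxyphenyl member's barrier stands at 13.8 kcal/mol and the methoxy member's at 20.9 kcal/mol at B3LYP-D3(BJ)/def2-SVP: the two lie 7.1 kcal/mol apart, and the 2-methoxyphenyl member has the lower barrier. The 2-methoxyphenyl member comes to a barrier of 14.1 kcal/mol at B3LYP-D3(BJ)/def2-TZVP, the methoxy member to one of 20.3 kcal/mol: the two lie 6.2 kcal/mol apart, and the 2-methoxyphenyl member has the lower barrier. Set against B3LYP-D3(BJ)/def2-SVP, B3LYP-D3(BJ)/def2-TZVP moves the 2-methoxyphenyl member's barrier by +0.3 kcal/mol and the methoxy member's by -0.6 kcal/mol; the gap between the two, counted as the methoxy member's barrier less the 2-methoxyphenyl member's, changes from +7.1 kcal/mol to +6.2 kcal/mol, by 0.9 kcal/mol. Across 132 counted pairs of 107 reactions in this class, the sizes of the moves have these medians: 0.4 kcal/mol for a barrier, 0.3 kcal/mol for a gap; for eight of ten gaps the move is 0.6 kcal/mol or less; where the gap is called at B3LYP-D3(BJ)/def2-SVP, in 98 pairs, the order holds at B3LYP-D3(BJ)/def2-TZVP in 93, turns in none and is too close to call in 5; this pair is one of those counted. As for a further pair of this class, the gap at B3LYP-D3(BJ)/def2-SVP stands for the gap at B3LYP-D3(BJ)/def2-TZVP, give or take 0.6 kcal/mol in eight cases of ten; the barriers themselves move somewhat further: 0.4 kcal/mol in the median against 0.3 kcal/mol, less than twice as far; how true either level is lies outside these numbers. With 0.9 kcal/mol, the move of this pair's gap lies beyond the allowance of 0.6 kcal/mol; the 2-methoxyphenyl member has the lower barrier at B3LYP-D3(BJ)/def2-SVP and at B3LYP-D3(BJ)/def2-TZVP alike: the order holds.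

How often such an estimate holds was counted on some computed cases of the class; for further cases it may hold less often.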